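What happens to the bonds, and how high is the barrier, in the step `CC/[N:4]=[CH:5]/[O:1][c:6]1ccccc1>>CC[N:4]([CH:5]=[O:1])[c:6]1ccccc1`?

On the left, C5 carries one hydrogen and stands between the two heteroatoms, with a double bond to N4 and a single bond to O1. N4 carries the ethyl group, and O1 carries the phenyl ring through its ring carbon C6. On the right, N4 holds the ethyl group, the phenyl ring through C6, and C5, which now has a double bond to O1. The drawing therefore demands that C6-N4 forms and C6-O1 breaks. O1-C5 rises to a double bond and C5-N4 drops to a single bond in the same step. The step drawn here, read from left to right, is a Chapman rearrangement.

From these structures the forecaster reasoned that N4 would attack C6, with N4, C5, O1 and C6 all bonded at once. The forecaster reasoned that a phenyl ring with no withdrawing substituent could not hold a discrete intermediate, so the step should run in one stage through a single transition state. The forecaster argued that the attack would trigger the event, so C6-N4 should change before C6-O1. The forecaster thought that the strong driving force would pull the transition state toward the reactant side, and that the bonded arrangement would keep it near the midpoint, so it should count as central. The forecaster reasoned that the bent geometry and the disturbance of the ring at C6 should push the barrier up, and it judged what figure that should come to.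

Energies are given in electronic energy at B3LYP-D3(BJ)/def2-SVP in the gas phase, unless something else is named, and a barrier is counted from the minimum at the reactant end of the path. The charges are IAO charges and the bond orders are of Wiberg's kind, in the IAO basis.

The bonds to watch are C6-N4 and C6-O1. In the calculation, at 3% of the stretch of the path in which the bonds change the electronic energy at B3LYP-D3(BJ)/def2-SVP in the gas phase is 20.6 kcal/mol above the minimum at the reactant end of the path, with C6-N4 at 2.27 Å (bond order 0.05), C6-O1 at 1.43 Å (0.93).

Where does the transition state lie? The transition state comes at 43% of the stretch of the path in which the bonds change. The blind forecast that the transition state would be central holds: the two forming and breaking bonds have made 47% of their change in bond order at the transition state, on average: by that measure (under 40% early, over 60% late) it is central; where it lies on the way, in per cent of the stretch, is another measure.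

Do C6-N4 and C6-O1 change together or one after the other? C6-O1 and C6-N4 are about equally far along at the transition state. Bond by bond, C6-N4 is half changed at 46% of the stretch of the path in which the bonds change, and C6-O1 is half changed at 44% of that stretch. As to the sequence, the blind forecast that C6-N4 would change before C6-O1 along the path stays open: the calculation does not settle it. The forecast that the path would run in one stage holds: along the path the bonds change in one stage.

How high is the climb? The calculation gives a barrier in electronic energy above the minimum at the reactant end of the path at ωB97M-V/def2-TZVP//B3LYP-D3(BJ)/def2-SVP in the gas phase that comes to 45.0 kcal/mol. The path itself has a barrier in electronic energy above the minimum at the reactant end of the path at B3LYP-D3(BJ)/def2-SVP in the gas phase that comes to 45.3 kcal/mol. On the height, the blind forecast of 44.0 kcal/mol for the barrier in electronic energy above the minimum at the reactant end of the path at B3LYP-D3(BJ)/def2-SVP in the gas phase was 1.3 kcal/mol too low, which counts as a hit.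

Further along the path, the atoms to look at are again N4 and O1 on C6. On the computed path, at 75% of the stretch of the path in which the bonds change the electronic energy at B3LYP-D3(BJ)/def2-SVP in the gas phase is 20.0 kcal/mol above the minimum at the reactant end of the path, with C6-N4 at 1.61 Å (bond order 0.87), C6-O1 at 2.11 Å (0.10). The point at 75% of that stretch is not the path's end: its energy stands 39.5 kcal/mol above the minimum at the product end of the path. The whole step comes out with a -19.5 kcal/mol reaction energy in electronic energy between the minima at the two ends of the path at B3LYP-D3(BJ)/def2-SVP in the gas phase.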